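`C=[C:5]=[CH:4][CH:8](C)[C:7](C)(C)[CH3:6]`

Start with what stands around the reacting atoms. One end of the reactant is an allene unit: a terminal methylene is doubly bonded to C5, and C5 is doubly bonded to C4. C4 carries one hydrogen and is joined to C8. C8 bears a methyl group and a hydrogen and is joined to C7, a quaternary carbon. C7 bears three methyl groups. The carbon of one of them is C6, and H6 is one of the hydrogens on C6.

The reaction as drawn is `C=[C:5]=[CH:4][CH:8](C)[C:7](C)(C)[CH3:6]>>C[C:7](C)=[CH2:6].C=[CH:5]/[CH:4]=[CH:8]/C`.

Which bonds have to change? C5-H6 forms, while C6-H6 and C7-C8 break. C7-C6 rises to a double bond, C8-C4 rises to a double bond, and C4-C5 drops to a single bond. One molecule goes in and two come out. The fragment `[CH2:6]=[C:7](C)C` holds C6 and C7, with the two other methyl groups still on C7. The other fragment, `C=[CH:5]/[CH:4]=[CH:8]/C`, holds C5, C4 and C8, with the former H6 bonded to C5 and the methyl group still on C8. At the transition state the reacting atoms form a ring of six atoms: H6, C6, C7, C8, C4 and C5.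

How hard should such a step be? The forecaster reasoned that a strong carbon-hydrogen bond of a methyl group would have to break and that a carbon-carbon single bond would have to cleave in the same event. It thought that the central carbon of the allene would be a good hydrogen acceptor. It expected the emerging diene conjugation to help the transition state. It assumed that the two methyl groups on C7 would weaken C7-C8 somewhat. The forecaster concluded that the step would stay demanding all the same.

And how should the bonds move? The forecaster pictured electrons moving around the closed ring in a smooth path of one stage. Within that stage it expected the hydrogen motion to lead, with C6-H6 stretching before C5-H6 gained much bonding character. The forecaster expected the transition state to be central.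

What does the calculation find along the path? Throughout, energies are given in electronic energy at B3LYP-D3(BJ)/def2-SVP in the gas phase, unless something else is named, and a barrier is counted from the minimum at the reactant end of the path. Likewise, by bond order is meant the Wiberg bond order in the IAO basis.

Three bonds are there to watch on the climb: C5-H6, C6-H6 and C7-C8. At 3% of the stretch of the path in which the bonds change the electronic energy at B3LYP-D3(BJ)/def2-SVP in the gas phase is 19.4 kcal/mol above the minimum at the reactant end of the path, with C5-H6 at 1.94 Å (bond order 0.04), C6-H6 at 1.09 Å (0.92), C7-C8 at 1.78 Å (0.87).

Where does the top of the climb lie? The transition state comes at 46% of the stretch of the path in which the bonds change. The blind forecast that the transition state would be central holds: judged by how far the bond changes have come, the transition state is central.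

How high is that top? The climb comes out as a barrier in electronic energy above the minimum at the reactant end of the path at B3LYP-D3(BJ)/def2-SVP in the gas phase that comes to 50.1 kcal/mol. Beside it stands a barrier in electronic energy above the minimum at the reactant end of the path at ωB97M-V/def2-TZVP//B3LYP-D3(BJ)/def2-SVP in the gas phase that comes to 59.4 kcal/mol. The blind forecast of 42.0 kcal/mol for the barrier in electronic energy above the minimum at the reactant end of the path at B3LYP-D3(BJ)/def2-SVP in the gas phase lies 8.1 kcal/mol under the calculated value.

How do the bond changes run along the path? The blind forecast that the path would run in one stage holds: along the path the bonds change in one stage. The hydrogen H6 passes from C6 to C5 in this stretch. C6-H6 reaches half of its change at 46% of the stretch of the path in which the bonds change, and C5-H6 reaches half of its change at 47% of that stretch. The third bond to read is C7-C8. C7-C8 reaches half of its change at 43% of that stretch.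

What of the two bonds to H6 at the saddle point? C6-H6 and C5-H6 are about equally far along at the transition state. As to the sequence, the blind forecast that C6-H6 would change before C5-H6 along the path stays open: the calculation does not settle it.

Past the saddle point the same three bonds are there to read. At 99% of the stretch of the path in which the bonds change the electronic energy at B3LYP-D3(BJ)/def2-SVP in the gas phase is 24.9 kcal/mol above the minimum at the reactant end of the path, with C5-H6 at 1.09 Å (bond order 0.87), C6-H6 at 1.91 Å (0.05), C7-C8 at 2.75 Å (0.03).

At 99% of that stretch the path is not yet at its end: the energy there lies 22.0 kcal/mol above the minimum at the product end of the path. The calculation gives a reaction energy in electronic energy between the minima at the two ends of the path at B3LYP-D3(BJ)/def2-SVP in the gas phase that comes to 2.9 kcal/mol.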